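Notes for later, forecast first, calculation second. The forecaster saw the structures, the bonds that change, the level, the medium and what was asked, and it saw no number of the calculation. The drawing it worked from: `Cc1ccc([N:3]=[N+:7]=[N-:1])cc1.C[CH:5]=[CH2:8]>>Cc1ccc([N:3]2[N:7]=[N:1][C@@H:5](C)[CH2:8]2)cc1`. As drawn, from left to right, this step is a 1,3-dipolar cycloaddition of an azide to an alkene. Partner A is `Cc1ccc([N:3]=[N+:7]=[N-:1])cc1`, which bears N1, N3 and N7, and partner B is `[CH2:8]=[CH:5]C`, which bears C5 and C8.

Reading the drawing: N1, the terminal nitrogen of the azide, ends up bonded to C5, the carbon that carries the methyl group. N3, the nitrogen on the aryl ring, ends up bonded to C8, the methylene end. Two bonds form, N3-C8 and N1-C5, and a ring of five atoms closes through N3, N7, N1, C5 and C8. N3-N7 drops to a single bond, and so does C8-C5.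

The forecaster reasoned that N3-C8 should be the shorter of the two forming bonds at the transition state, since it saw C8 as unhindered and mistook N3 for the more electrophilic end, which in an azide is the terminal nitrogen, N1. N1-C5 was expected to be the longer one. The forecaster judged that both distances would stay beyond the final single-bond lengths. The forecaster concluded that the transition state would be central, from the energy released on forming the ring and the conjugation lost in the dipole. The forecaster reasoned that the azide would have to bend and that the alkene would bring no electronic bias. It reasoned that these two features would fix the climb above the complex of the two partners.

Now the calculation. It locates a saddle point with a single imaginary frequency of 374i cm-1, and the path runs in one stage. The optimised structure has N3-C8 at 2.17 Å at the transition state. The forecast of 2.12 Å for N3-C8 is 0.05 Å shorter than the calculated value and counts as a hit. The other forming bond comes in with N1-C5 at 2.13 Å. The forecast of 2.30 Å for N1-C5 is 0.17 Å longer than the calculated value. The finished ring carries N3-C8 at 1.46 Å at the product end of the path and N1-C5 at 1.49 Å.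

Next, how far the bonds have come, and a note on terms: the charges are IAO charges and the bond orders are of Wiberg's kind, in the IAO basis, at B3LYP-D3(BJ)/def2-SVP. The saddle point carries an N3-C8 bond order of 0.32 at the transition state and an N1-C5 bond order of 0.36. Inside the partners, the computed structure has an N3-N7 bond order of 1.40, a C8-C5 bond order of 1.55 and an N7-N1 bond order of 2.08. N3-C8 has made 33% of its change in bond order, and N1-C5 has made 37% of its change in bond order. On average the two forming bonds stand at 35% of their change in bond order. The blind forecast that the transition state would be central does not hold: this is an early transition state.

Charge moves between the two molecules: partner B has given up 0.08 e of charge at the transition state, and partner A has taken up 0.08 e of charge at the transition state. On the frontier orbitals, the gap from the HOMO of partner A to the LUMO of partner B at B3LYP-D3(BJ)/def2-SVP, 6.6 eV, is larger than the gap from the HOMO of partner B to the LUMO of partner A at B3LYP-D3(BJ)/def2-SVP, 6.0 eV.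

Energies come next, and unless something else is named, an energy here is an electronic energy at ωB97M-V/def2-TZVP on geometries from B3LYP-D3(BJ)/def2-SVP in the gas phase and a barrier is counted from the complex of the two partners. Going from one end of the path to the other, the calculation has a reaction energy of -27.3 kcal/mol between the minima at the two ends of the path, in electronic energy at ωB97M-V/def2-TZVP//B3LYP-D3(BJ)/def2-SVP in the gas phase. A first figure for the climb is a barrier that comes to 19.1 kcal/mol above the complex of the two partners, in electronic energy at B3LYP-D3(BJ)/def2-SVP in the gas phase. The bill for reaching the saddle point opens with distortion: the electronic distortion energy of partner B at B3LYP-D3(BJ)/def2-SVP in the gas phase, 6.6 kcal/mol, is smaller than that of partner A, 22.0 kcal/mol. The 22.0 kcal/mol of electronic energy to distort partner A, the 6.6 kcal/mol of electronic energy to distort partner B and the electronic interaction energy of -14.5 kcal/mol between them add up to the barrier of 14.1 kcal/mol in electronic energy above the separated molecules at B3LYP-D3(BJ)/def2-SVP in the gas phase. The depth of the complex is no sharp number here: in a double-zeta basis close partners borrow each other's basis functions, and that lowers both the complex and the transition state by a few kcal/mol against the separated molecules. One check on the medium: the barrier, counted from the separated molecules, moves by 0.5 kcal/mol on the way from the gas phase into the SMD (solvation model based on density) continuum model of acetonitrile, at B3LYP-D3(BJ)/def2-SVP, in electronic energy: the two values count as about the same. The climb itself stands as a barrier that comes to 24.1 kcal/mol above the complex of the two partners, in electronic energy at ωB97M-V/def2-TZVP//B3LYP-D3(BJ)/def2-SVP in the gas phase. The blind forecast of 23.0 kcal/mol for the barrier in electronic energy above the complex of the two partners at ωB97M-V/def2-TZVP//B3LYP-D3(BJ)/def2-SVP in the gas phase lies 1.1 kcal/mol under the calculated value and counts as a hit.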